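The question is which bonds change in `c1cc([C:9]#[N+:8][S-:7])ccc1C1CC1.Cl[C:1]#[CH:4]>>Cl[c:1]1[c:9](-c2ccc(C3CC3)cc2)[n:8][s:7][cH:4]1`, how far they have come at the transition state, how high the barrier is and where the step ends.

C9 bears a benzene ring with a cyclopropyl group at its para position. C9 is triple-bonded to N8, which bears S7; N8 carries a formal positive charge and S7 a formal negative charge. C1 bears the chlorine, C4 bears a hydrogen, and these two carbons are joined by a triple bond. Partner A is `[S-:7][N+:8]#[C:9]c1ccc(C2CC2)cc1`, which bears S7, N8 and C9, and partner B is `[CH:4]#[C:1]Cl`, which bears C1 and C4. As drawn, from left to right, this step is a 1,3-dipolar cycloaddition of a nitrile sulfide to an alkyne. The bonds C9-C1 and S7-C4 form, and they close a ring through S7, N8, C9, C1 and C4.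

From these structures the forecaster reasoned that a dipole of this kind should be reactive toward alkyne partners. The forecaster reasoned that the aryl group on C9 should slightly stabilise the dipole. The cyclopropyl group was thought to be remote and electronically mild. The forecaster judged partner B a decent dipolarophile, and it thought partner B less activated than an ester-bearing alkyne. The forecaster inferred a figure for the barrier above the complex from these points. The forecaster reasoned that carbon-carbon bond formation involves smaller atoms and should be the dominant orbital interaction. The forecaster expected C9-C1 to be short at the transition state. It expected S7-C4 to stay long there, given a large and diffuse sulfur. The forecaster concluded that C9-C1 would be further along than S7-C4 at the transition state.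

The optimised transition state has lengths of 2.38 Å for C9-C1 and 2.66 Å for S7-C4 at the transition state. Concerning C9-C1, the forecast of 2.20 Å for C9-C1 was 0.18 Å too short. The forecast of 2.60 Å for S7-C4 was 0.06 Å too short, which counts as a hit. The finished ring has a C9-C1 distance of 1.45 Å at the product end of the path and an S7-C4 distance of 1.72 Å.

How far has each bond come? The bond orders are of Wiberg's kind, in the IAO basis and the charges are IAO charges, at B3LYP-D3(BJ)/def2-SVP. The two new contacts show a C9-C1 bond order of 0.21 at the transition state and an S7-C4 bond order of 0.26. C9-C1 has made 17% of its change in bond order, and S7-C4 has made 21% of its change in bond order. The blind forecast that C9-C1 would be further along than S7-C4 at the transition state does not hold: at the transition state, S7-C4 and C9-C1 are about equally far along. The two forming bonds have a synchronicity of 0.91 at the transition state. The drawn triple bonds of the partners stand at a C9-N8 bond order of 2.18 at the transition state and a C1-C4 bond order of 2.56.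

Where between reactant and product does this point lie? This is an early transition state, and along the path the bonds change in one stage.

Which partner gives electrons on the way there? Partner A has given up 0.11 e of charge at the transition state, and partner B has taken up 0.11 e of charge at the transition state.

How high is the barrier? What follows is enthalpy at ωB97M-V/def2-TZVP on geometries from B3LYP-D3(BJ)/def2-SVP in the gas phase wherever nothing else is named, with each barrier counted from the complex of the two partners. The climb comes out as a barrier in enthalpy above the complex of the two partners at ωB97M-V/def2-TZVP//B3LYP-D3(BJ)/def2-SVP in the gas phase that comes to 17.2 kcal/mol. The blind forecast of 18.0 kcal/mol for the barrier in enthalpy above the complex of the two partners at ωB97M-V/def2-TZVP//B3LYP-D3(BJ)/def2-SVP in the gas phase was 0.8 kcal/mol too high, which counts as a hit.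

What does it cost to bend each partner into shape? The electronic distortion energy of partner A at B3LYP-D3(BJ)/def2-SVP in the gas phase, 12.3 kcal/mol, is larger than that of partner B, 11.2 kcal/mol. The 12.3 kcal/mol of electronic energy to distort partner A, the 11.2 kcal/mol of electronic energy to distort partner B and the electronic interaction energy of -14.9 kcal/mol between them add up to the barrier of 8.6 kcal/mol in electronic energy above the separated molecules at B3LYP-D3(BJ)/def2-SVP in the gas phase.

Where does the step end? The path closes with a -82.5 kcal/mol reaction energy in enthalpy between the minima at the two ends of the path at ωB97M-V/def2-TZVP//B3LYP-D3(BJ)/def2-SVP in the gas phase.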